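`COC(=O)[C:10]1=[C:1](OC(C)(C)C)[O:6][C:3](=[O:7])[C:5]1=[O:9]`

A tert-butoxy group sits on C1 and a methyl ester group on C10, and C1 and C10 are joined by the ring double bond. C3 and C5 are adjacent carbonyl carbons of the five-membered ring, with O7 on C3 and O9 on C5, and O6 links C3 to C1. The reactant is `COC(=O)C1=C(OC(C)(C)C)OC(=O)C1=O`, and the whole step as drawn is `COC(=O)[C:10]1=[C:1](OC(C)(C)C)[O:6][C:3](=[O:7])[C:5]1=[O:9]>>COC(=O)[C:10]([C:1](OC(C)(C)C)=[O:6])=[C:5]=[O:9].[C-:3]#[O+:7]`. As drawn, from left to right, this step is a loss of carbon monoxide from a furan-2,3-dione to an alpha-oxoketene. Two bonds break, O6-C3 and C3-C5, so C3 departs with O7 as carbon monoxide. C10-C1 drops to a single bond, O6-C1 rises to a double bond, C5-C10 rises to a double bond, and C3-O7 rises to a triple bond. Throughout, bond orders are Wiberg bond orders in the IAO basis.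

The forecaster reasoned that the bond between the two adjacent carbonyl carbons would be the weakest in the ring. It expected C3-C5 to lengthen first and O6-C3 to follow as electron density flowed from the enol oxygen into the forming ester carbonyl. The forecaster argued that the second bond would collapse smoothly once the first had gone, and it concluded that carbon monoxide would leave in one single event. The transition state should stand roughly midway between ring and open ketene. The forecaster also guessed a figure for the barrier.

For the path that the calculation traces, energies are given in electronic energy at B3LYP-D3(BJ)/def2-SVP in the gas phase, unless something else is named, and a barrier is counted from the minimum at the reactant end of the path. The two bonds to watch on the climb are O6-C3 and C3-C5: at 25% of the stretch of the path in which the bonds change the electronic energy at B3LYP-D3(BJ)/def2-SVP in the gas phase is 16.3 kcal/mol above the minimum at the reactant end of the path, with O6-C3 at 1.84 Å (bond order 0.44), C3-C5 at 1.77 Å (0.68). Where does the transition state lie? The transition state lies at 46% of the stretch of the path in which the bonds change. The blind forecast that the transition state would be central does not hold: judged by how far the bond changes have come, the transition state is late. How high does the path reach at that saddle point? The climb there comes out as a barrier in electronic energy above the minimum at the reactant end of the path at B3LYP-D3(BJ)/def2-SVP in the gas phase that comes to 21.1 kcal/mol. Beside it stands a barrier in electronic energy above the minimum at the reactant end of the path at ωB97M-V/def2-TZVP//B3LYP-D3(BJ)/def2-SVP in the gas phase that comes to 20.5 kcal/mol. As for the height, the blind forecast of 30.0 kcal/mol for the barrier in electronic energy above the minimum at the reactant end of the path at B3LYP-D3(BJ)/def2-SVP in the gas phase lies 8.9 kcal/mol over the calculated value.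

Do O6-C3 and C3-C5 change together or one after the other? O6-C3 reaches half of its change at 24% of the stretch of the path in which the bonds change, and C3-C5 reaches half of its change at 42% of that stretch. At the saddle point, O6-C3 is further along than C3-C5 at the transition state. The blind forecast that C3-C5 would change before O6-C3 along the path does not hold: along the path C3-C5 lags behind O6-C3. How many stages does the profile have? The forecast that the path would run in one stage holds: the path has a single stage.

Past the saddle point, the eye returns to O6-C3 and C3-C5: at 50% of the stretch of the path in which the bonds change the electronic energy at B3LYP-D3(BJ)/def2-SVP in the gas phase is 20.9 kcal/mol above the minimum at the reactant end of the path, with O6-C3 at 2.10 Å (bond order 0.21), C3-C5 at 2.11 Å (0.33). The point at 50% of that stretch is not the path's end: its energy stands 13.4 kcal/mol above the minimum at the product end of the path. The step as a whole has a reaction energy in electronic energy between the minima at the two ends of the path at B3LYP-D3(BJ)/def2-SVP in the gas phase that comes to 7.5 kcal/mol.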